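In `C[C:4](=O)[N@H+:8]([O-:9])[CH2:6]C>>C[C:4](=O)[NH:8][O:9][CH2:6]C`, the bond to be made is C6-O9 and the bond to be broken is C6-N8. In this step a carbon-oxygen bond forms and a carbon-nitrogen bond breaks; the steps of its class, steps that start from one molecule, taken from a public data set and computed anew, all share this pattern of bonds between the same elements. The sorting looks at the changing bonds and at which of them share an atom, at nothing beyond in the molecule; the members hold up to 10 non-hydrogen atoms.

What is the starting molecule? It is neutral overall and carries two formal charges on adjacent atoms: N8 bears the positive charge, and O9, bonded to N8 alone, bears the negative one. Four groups sit on N8: a hydrogen, O9, an acetyl group attached through its carbonyl carbon C4, and an ethyl group attached through its methylene carbon C6.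

Which atoms take part in the change of connection? The ethyl group is the one that changes its partner. Its methylene carbon C6 starts on N8 and ends on O9, the neighbour of N8. C6, N8 and O9 are therefore the three atoms to watch.

What is new in the product? The new bond is C6-O9, which gives an ethoxy group on the amide nitrogen. O9 now has two single bonds, one to N8 and one to C6, and has lost its formal charge. N8 now bears three groups and is neutral as well.

The geometries come from B3LYP-D3(BJ)/def2-SVP; the barriers, electronic energies in the gas phase, count from the minimum at the reactant end of the path.

From B3LYP/def2-SVP to B3LYP-D3(BJ)/def2-SVP this step's barrier goes from 51.2 kcal/mol to 51.9 kcal/mol: by +0.7 kcal/mol. The class's own record, 145 steps computed alike: a median move of +0.8 kcal/mol, eight of ten from +0.2 kcal/mol to +1.2 kcal/mol: this step lies inside that span. Take the barrier at B3LYP/def2-SVP of a next step computed alike and add the median of its class; the barrier at B3LYP-D3(BJ)/def2-SVP should lie within 0.6 kcal/mol of that: the sum lay that near in eight of ten or more of the steps counted. Left as it stands, this step's 51.2 kcal/mol at B3LYP/def2-SVP lies 0.7 kcal/mol from its barrier at B3LYP-D3(BJ)/def2-SVP; once the median is added the distance is 0.1 kcal/mol (the sum: 52.0 kcal/mol): within the allowance. The 145 steps counted include this step.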